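The question is how high the barrier of the step below comes out at each of four levels of theory.

The groups come first. In `[CH2:7]=[CH:8][C:4](=[CH2:5])OC(C)=O`, C4 carries the acetoxy group and is bonded to the methylene end C5 and to C8, whose double bond runs to the methylene end C7. In `[CH2:2]=[C:1](C)C(=O)C(F)(F)F`, C1 carries a methyl group and the trifluoroacetyl group, and its double bond runs to the methylene end C2. The step as drawn is `CC(=O)O[C:4]([CH:8]=[CH2:7])=[CH2:5].C[C:1](C(=O)C(F)(F)F)=[CH2:2]>>CC(=O)O[C:4]1=[CH:8][CH2:7][CH2:2][C@:1](C)(C(=O)C(F)(F)F)[CH2:5]1`.

The step drawn here, read from left to right, is a Diels-Alder reaction.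

Two bonds form, C7-C2 and C5-C1, and they close the six-membered ring of `CC(=O)O[C:4]1=[CH:8][CH2:7][CH2:2][C@:1](C)(C(=O)C(F)(F)F)[CH2:5]1`, which has the acetoxy group on C4 and both the methyl and the trifluoroacetyl group on C1. C8-C4 rises to a double bond, while C7-C8, C4-C5 and C2-C1 each drop to a single bond. At the saddle point the reacting atoms form a ring of six atoms, and the saddle's shape is endo, with the carbonyl of the trifluoroacetyl group s-cis to the C2-C1 double bond. That saddle point and the minima on both sides were optimised at B3LYP-D3(BJ)/def2-SVP, and every other level is a single point on those geometries. What does going from the geometry's own level to each of the others do to the barrier? And how high is the barrier at each level?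

Throughout, energies are given in electronic energy at B3LYP-D3(BJ)/def2-SVP in the gas phase and a barrier is counted from the separated molecules, unless something else is named.

The shifts are taken one functional after another, and within the second functional one basis set after the other. For the first functional, from B3LYP-D3(BJ)/def2-SVP to M06-2X/def2-TZVP//B3LYP-D3(BJ)/def2-SVP the barrier, counted from the separated molecules, rises by 8.3 kcal/mol; both barriers are in electronic energy in the gas phase. With the second functional on its first basis set, from B3LYP-D3(BJ)/def2-SVP to ωB97X-D/6-311+G(d,p)//B3LYP-D3(BJ)/def2-SVP the barrier, counted from the separated molecules, rises by 7.6 kcal/mol; both barriers are in electronic energy in the gas phase. On its other basis set, from B3LYP-D3(BJ)/def2-SVP to ωB97X-D/def2-TZVP//B3LYP-D3(BJ)/def2-SVP the barrier, counted from the separated molecules, rises by 9.8 kcal/mol; both barriers are in electronic energy in the gas phase.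

Now the barriers themselves, in the same order of levels. On the geometries optimised at B3LYP-D3(BJ)/def2-SVP, the saddle point's and those of the minima on both sides, the barrier in electronic energy above the separated molecules in the gas phase comes to 6.5 kcal/mol at B3LYP-D3(BJ)/def2-SVP, 14.8 kcal/mol at M06-2X/def2-TZVP, 14.1 kcal/mol at ωB97X-D/6-311+G(d,p) and 16.3 kcal/mol at ωB97X-D/def2-TZVP.

The reaction energies complete the answer, taken from the two reactants to `CC(=O)OC1=CCC[C@](C)(C(=O)C(F)(F)F)C1`. The level of the geometry yields a reaction energy of -45.2 kcal/mol at B3LYP-D3(BJ)/def2-SVP in the gas phase, in electronic energy, between the separate, relaxed molecules of the two sides. The single point with the first functional yields a reaction energy of -44.3 kcal/mol at M06-2X/def2-TZVP//B3LYP-D3(BJ)/def2-SVP in the gas phase, in electronic energy, between the separate, relaxed molecules of the two sides. The second functional on its first basis set comes to a reaction energy of -48.3 kcal/mol at ωB97X-D/6-311+G(d,p)//B3LYP-D3(BJ)/def2-SVP in the gas phase, in electronic energy, between the separate, relaxed molecules of the two sides. On its other basis set the calculation arrives at a reaction energy of -46.1 kcal/mol at ωB97X-D/def2-TZVP//B3LYP-D3(BJ)/def2-SVP in the gas phase, in electronic energy, between the separate, relaxed molecules of the two sides.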